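On seeing `C=[C:5](C)[CH2:2][NH:8][CH:7]=O` drawn beside its two fragments `[CH2:2]=[NH:8]` and `C=[C:5](C)[CH:7]=O`, the forecaster thought of a four-centre exchange. The drawn structures set the task. C2-C5 breaks and N8-C7 breaks, C5-C7 forms, and C2-N8 rises to a double bond. The reacting atoms C2, C5, C7 and N8 form a ring of four atoms at the transition state.

The forecaster reasoned that an exchange of this kind would get no help from orbital symmetry, so the barrier should be very high. It reasoned that the alkene at C5 should make that carbon somewhat accessible to the incoming formyl carbon. The forecaster argued that stretching N8-C7 would cost the nitrogen its conjugation with the carbonyl group, and that the emerging imine would repay part of this. In the forecaster's view the substituents should change the barrier only slightly.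

For the geometry, the forecaster pictured both breaking bonds as substantially stretched. C2-C5 was expected to be the longer of the two, because a carbon-carbon bond would be longer from the start and because C2 would have to flatten toward the imine. The new bond C5-C7 was expected to stand midway in its formation, so the transition state should be central.

The optimised saddle point is taken up next, beginning with the carbon-carbon bond that opens. The calculation starts from a C2-C5 distance of 1.51 Å at the reactant end of the path and arrives at a C2-C5 distance of 2.06 Å at the transition state. The forecast of 2.15 Å for C2-C5 was 0.09 Å too long, which counts as a hit. The amide bond is the second distance in question, with an N8-C7 distance of 1.36 Å at the reactant end of the path and an N8-C7 distance of 1.61 Å at the transition state. For this bond, the forecast of 1.95 Å for N8-C7 was 0.34 Å too long. The closing contact shows a C5-C7 distance of 1.84 Å, against a C5-C7 distance of 1.49 Å at the product end of the path.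

How the bonding is shared out in the ring is a matter of bond orders, and here bond orders are Wiberg bond orders in the IAO basis and charges are IAO charges, at B3LYP-D3(BJ)/def2-SVP. In this analysis C2-C5 has made 63% of its change in bond order at the transition state, and N8-C7 has made 43% of its change in bond order. For the bond being made, C5-C7 has made 56% of its change in bond order. The imine bond appears as C2-N8 with a bond order of 1.37. Over the set, on average the three forming and breaking bonds stand at 54% of their change in bond order. On the place of the saddle point along the path, the blind forecast that the transition state would be central holds: this is a central transition state.

The vibrational analysis yields a single imaginary frequency of 754i cm-1, and the path has a single stage.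

What remains is the energy, for which barriers are counted from the minimum at the reactant end of the path; unless something else is named they are given in electronic energy, in the gas phase, at ωB97M-V/def2-TZVP//B3LYP-D3(BJ)/def2-SVP. The two fragments are reached with a reaction energy of 32.9 kcal/mol in electronic energy between the minima at the two ends of the path at ωB97M-V/def2-TZVP//B3LYP-D3(BJ)/def2-SVP in the gas phase. The four-membered saddle point carries a 98.3 kcal/mol barrier in electronic energy above the minimum at the reactant end of the path at ωB97M-V/def2-TZVP//B3LYP-D3(BJ)/def2-SVP in the gas phase. The blind forecast of 85.0 kcal/mol for the barrier in electronic energy above the minimum at the reactant end of the path at ωB97M-V/def2-TZVP//B3LYP-D3(BJ)/def2-SVP in the gas phase was 13.3 kcal/mol too low.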